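The bromo member is `Br[C:2]1=[CH:3][CH:5]=[CH:6][C@H:9]1[SiH3:7]>>Br[C:2]1([SiH3:7])[CH:9]=[CH:6][CH:5]=[CH:3]1`, and the fluoro member is `F[C:2]1=[CH:3][CH:5]=[CH:6][C@H:9]1[SiH3:7]>>F[C:2]1([SiH3:7])[CH:3]=[CH:5][CH:6]=[CH:9]1`.

The two reactions shown share their class: either one, taken from left to right as drawn, is a [1,5]-sigmatropic shift of a silyl group around a cyclopentadiene ring.

Both members share one frame: a five-membered carbon ring of C2, C3, C5, C6 and C9, with a silyl group at Si7 and a halogen atom on C2. On the left-hand side of each reaction, Si7 sits on C9, which also carries a hydrogen and stands next to C2. On the right-hand side, Si7 sits on C2. The right-hand side has the bond Si7-C2, which the left-hand side lacks, and Si7-C9 is gone. C9-C6 and C3-C5 each rise to a double bond. C2-C3 and C5-C6 each drop to a single bond. The one group changed is the halogen: bromine in the bromo member, fluorine in the fluoro member. It stands directly on C2, an atom whose bonds change. On the left-hand side, that puts it next to C9, the carbon holding Si7. On the right-hand side, it shares C2 with Si7.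

The same structures, optimised at B3LYP-D3(BJ)/def2-SVP, are used for both kinds of energy, and the harmonic frequencies come from that level; both reaction energies are defined alike: the difference between the reactant and the product, each at its lowest located minimum, with the left-hand side subtracted; what is compared throughout is the reaction energy at B3LYP-D3(BJ)/def2-SVP in the gas phase; lower means more negative or less positive, and a lower member is named only where the two differ by more than 1.0 kcal/mol; free energy is meant at 298.15 K, with each molecule as an ideal gas at 1 atm.

Taken in electronic energy, the reaction energy is 2.7 kcal/mol in the bromo member's case and 9.3 kcal/mol in the fluoro member's; the two differ by 6.6 kcal/mol, with the bromo member the lower.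

The reaction energies in free energy are 2.8 kcal/mol (the bromo member) and 9.3 kcal/mol (the fluoro member): the bromo member is lower in reaction energy by 6.5 kcal/mol.

The fluoro member's reaction energy less the bromo member's equals the energy of an exchange on paper, in which the fluoro member's reaction runs forwards and the bromo member's backwards.

From electronic energy to free energy, +0.1 kcal/mol is the shift of the bromo member's reaction energy and 0.0 kcal/mol that of the fluoro member's; the difference between the two changes by 0.1 kcal/mol, from +6.6 kcal/mol to +6.5 kcal/mol.

For 127 pairs from 106 reactions of the class, a pair's difference changes by a median of 0.4 kcal/mol, against 0.3 kcal/mol for a reaction energy alone, both as sizes; in eight pairs out of ten the change is 0.7 kcal/mol or less; 108 pairs can be ranked in electronic energy, and in free energy the ranking is unchanged in 98, reversed in none and lost, as too close, in 10; this pair was itself counted.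

Given a further pair from this class, estimate the difference in free energy by the one in electronic energy; eight times out of ten the two lie within 0.7 kcal/mol; of the 108 ranked pairs the ranking survives in 98; in this class one reaction energy alone shifts no more than a difference changes: 0.3 kcal/mol against 0.4 kcal/mol in the median; the accuracy of the harmonic treatment is not what these counts test.

This pair's own difference changes by 0.1 kcal/mol between the two settings, within the rule's 0.7 kcal/mol; in electronic energy as in free energy, the lower reaction energy belongs to the bromo member.

How often such an estimate holds was counted on some computed cases of the class; for further cases it may hold less often.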